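Which bonds have to be made and broken in `C[Si:5](C)(C)[N:8](c1cccc([N+](=O)[O-])c1)[CH:2]=[O:1]>>C[Si:5](C)(C)[O:1]/[CH:2]=[N:8]/c1cccc([N+](=O)[O-])c1`?

The step drawn here, read from left to right, is a 1,3-shift of a silyl group from nitrogen to oxygen. Si5-O1 forms and Si5-N8 breaks. N8-C2 rises to a double bond, and C2-O1 drops to a single bond.

What is the reactant? It is a neutral formamide with three groups on its nitrogen. N8 is bonded to Si5, to the formyl carbon C2 and to a benzene ring. C2 bears one hydrogen and the doubly bonded oxygen O1, and O1 has no other neighbour.

What sits at silicon? Si5 bears three methyl groups, which make it a trimethylsilyl group, and N8 is its fourth neighbour. The three methyl groups stay on Si5 in the reaction as drawn.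

What does the benzene ring carry? It has a nitro group in the meta position relative to N8. The nitro group is drawn with a positive charge on its nitrogen and a negative charge on one of its oxygens, and these two charges cancel. None of the four changing bonds lies in the ring or the nitro group.

How are the reacting atoms arranged? N8, C2 and O1 make a chain of three atoms with C2 in the middle, and Si5 stands on the N8 end of that chain in the reactant.

What is new in the product? Si5 now sits on O1, which links silicon to C2 through single bonds. C2 keeps its hydrogen and carries a double bond to N8, and N8 now bears just C2 and the benzene ring.

The geometries come from B3LYP-D3(BJ)/def2-SVP; the barriers, electronic energies in the gas phase, count from the reactant at its lowest located minimum. -1.2 kcal/mol: by so much this step's barrier moves from M06-2X/def2-TZVP, 19.9 kcal/mol, to ωB97M-V/def2-TZVP, 18.7 kcal/mol. Its class, 77 steps computed alike, has a median of -1.3 kcal/mol for that change, with eight of ten from -1.7 kcal/mol to -0.8 kcal/mol: this step lies inside that span. The barrier at M06-2X/def2-TZVP with the class's median added came within 0.5 kcal/mol of the barrier at ωB97M-V/def2-TZVP in eight of ten or more of these steps: allow for as much on a next step of the class. For this step too the sum came within the allowance: 18.6 kcal/mol, 0.1 kcal/mol from its barrier at ωB97M-V/def2-TZVP.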